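Look at these structures with me, the way a forecaster did who had nothing else in hand: `C[O:9][CH:1](N)/[N:6]=[CH:3]\C>>C[O:9][CH:3](C)/[N:6]=[CH:1]/N`. The forecaster thought at once of a shift of the methoxy group from one carbon to the other across the nitrogen. Now read off what the drawing gives you. In the reactant O9 is bonded to C1, and C1 also carries the amino group. C3 carries the methyl group and is double-bonded to N6. In the product O9 is bonded to C3. So C1-O9 breaks and C3-O9 forms, C3-N6 drops to a single bond, and C1-N6 rises to a double bond.

What would you make of that by eye? The forecaster pictured a four-membered ring of C1, N6, C3 and O9 at the transition state, with O9 bridging the two carbons. Next, what might help the oxygen leave? The forecaster reasoned that the amino group on C1 could donate its lone pair as O9 departs. That donation was thought to make C1-O9 cheaper to stretch. The forecaster judged that C3 would be a reasonable site for the oxygen lone pair to add. And the cost? The forecaster argued that a four-centre shift would still pay for charge separation, even with that push from the amino group, and it guessed a firm figure for the barrier. The forecaster concluded that the transition state should be central, and it guessed the breaking bond a little shorter than the forming one.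

Now leave the drawing and open the calculation. How high is the pass? You need the convention for that: energies are given in electronic energy at ωB97M-V/def2-TZVP//B3LYP-D3(BJ)/def2-SVP in the gas phase, unless something else is named, and a barrier is counted from the minimum at the reactant end of the path. The calculation gives a barrier in electronic energy above the minimum at the reactant end of the path at ωB97M-V/def2-TZVP//B3LYP-D3(BJ)/def2-SVP in the gas phase that comes to 48.9 kcal/mol. The blind forecast of 36.0 kcal/mol for the barrier in electronic energy above the minimum at the reactant end of the path at ωB97M-V/def2-TZVP//B3LYP-D3(BJ)/def2-SVP in the gas phase came out 12.9 kcal/mol too low. The other energy worth writing on your sheet is a -9.1 kcal/mol reaction energy in electronic energy between the minima at the two ends of the path at ωB97M-V/def2-TZVP//B3LYP-D3(BJ)/def2-SVP in the gas phase.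

What about the geometry at the top of the pass? Take the bond that forms. As a yardstick, the optimised product has a C3-O9 distance of 1.43 Å at the product end of the path. Set beside it a C3-O9 distance of 2.17 Å at the transition state. The forecast of 2.05 Å for C3-O9 came out 0.12 Å too short, which counts as a hit. Now ask the same question of the bond that breaks. The optimised reactant has a C1-O9 distance of 1.43 Å at the reactant end of the path, and next comes a C1-O9 distance of 2.14 Å at the transition state. The forecast of 1.95 Å for C1-O9 came out 0.19 Å too short.

Distances tell you only part of the story, so what do the electrons do? Charges are IAO charges and bond orders are Wiberg bond orders in the IAO basis, at B3LYP-D3(BJ)/def2-SVP. Start with the migrating oxygen, where the calculation has -0.42 e on O9 at the reactant end of the path, then -0.59 e on O9 at the transition state. At the receiving carbon you find 0.07 e on C3 at the reactant end of the path, then 0.17 e on C3 at the transition state. At the carbon that O9 leaves you find 0.28 e on C1 at the reactant end of the path, then 0.24 e on C1 at the transition state.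

Then the bonds themselves. The carbon-oxygen pair shows a bond order of 0.31 for C3-O9 and a bond order of 0.30 for C1-O9. Around N6 the optimised structure has a bond order of 1.53 for C3-N6 and a bond order of 1.29 for C1-N6.

How far has each carbon-oxygen bond come, then? C3-O9 has made 32% of its change in bond order, and C1-O9 has made 68% of its change in bond order. At the transition state, C3-O9 is less advanced than C1-O9. And does anything stop along the way? The path runs in one stage. On average the two forming and breaking bonds stand at 50% of their change in bond order at the transition state. The blind forecast that the transition state would be central holds: the saddle point is central.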